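On seeing `[H]/N=[CH:9]\[N:6](N)[C:8](=C)[NH:4]C`, the forecaster pictured a shift of the methylamino nitrogen N4 from one carbon to another across a small cycle of reacting atoms. The drawn structures say what has to happen. N4-C9 forms, N6-C9 breaks and N4-C8 breaks. Two fragments result, `[H]/N=[CH:9]\[NH:4]C` and `C=[C:8]=[N:6]N`.

What would push the electrons? The forecaster reasoned that the lone pair on N4 could be delivered to C9. It thought C9 should accept that pair because of its double bond to the imine nitrogen and its single bond to N6. The forecaster pictured the electrons of the breaking bond at C9 going back to N6.

How high would the climb be? The forecaster argued that C9 would need scarcely any rehybridisation and that the cumulene being made should bring some stabilisation. It thought the amino group on N6 would help that nitrogen carry developing charge. Against this the forecaster judged that a four-centre arrangement would be costly and that the conjugation of the reactant would be given up. From that balance it expected a barrier clearly short of what a homolytic cleavage would ask.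

Where on the path would the saddle point lie? The forecaster assumed that bond making and bond breaking would be balanced and that the products would be no more stable than the reactant. It therefore expected a central transition state, in which N4-C8 should be clearly stretched though still intact. The new bond from N4 to C9 was expected to be about as long as a partly made link between nitrogen and carbon.

Now the geometry of the optimised saddle point, where the reacting atoms form a ring of four atoms. The bond being made comes out as N4-C9 measuring 1.70 Å at the transition state, against N4-C9 measuring 1.37 Å at the product end of the path. On this distance, the blind forecast of 1.95 Å for N4-C9 at the transition state came out 0.25 Å too long.

The next bond to ask about is the one that ties N4 to the enamine carbon. It starts as N4-C8 measuring 1.39 Å at the reactant end of the path, and the saddle point has N4-C8 measuring 1.47 Å at the transition state. The forecast of 1.72 Å for N4-C8 came out 0.25 Å too long.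

How far has each bond come? A word on definitions belongs here: bond orders are Wiberg bond orders in the IAO basis and charges are IAO charges, at B3LYP-D3(BJ)/def2-SVP. In these terms N4-C9 stands at 52% of its change in bond order at the transition state, and N6-C9 stands at 61% of its change in bond order. For the third bond, N4-C8 stands at 18% of its change in bond order. As for the sequence, along the path N6-C9 changes before N4-C8, and the path runs in two stages through a single transition state, with no minimum between them. Over the set, the three forming and breaking bonds have made 44% of their change in bond order on average at the transition state. Concerning the place of the saddle point: the blind forecast that the transition state would be central holds: the saddle point is central.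

What remains is the energy, and its convention comes before it: barriers are counted from the minimum at the reactant end of the path; unless something else is named they are given in electronic energy, in the gas phase, at M06-2X/def2-TZVP//B3LYP-D3(BJ)/def2-SVP. The step ends with a reaction energy of 23.3 kcal/mol in electronic energy between the minima at the two ends of the path at M06-2X/def2-TZVP//B3LYP-D3(BJ)/def2-SVP in the gas phase. The climb to the four-membered saddle point is a 68.1 kcal/mol barrier in electronic energy above the minimum at the reactant end of the path at M06-2X/def2-TZVP//B3LYP-D3(BJ)/def2-SVP in the gas phase. For the height, the blind forecast of 36.0 kcal/mol for the barrier in electronic energy above the minimum at the reactant end of the path at M06-2X/def2-TZVP//B3LYP-D3(BJ)/def2-SVP in the gas phase came out 32.1 kcal/mol too low.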